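`[Rh+2:4]<-1<-2<-3<-4(<-[cH]5[cH]4[cH]1[cH]2[cH-]35)(<-[n:6]1cnc(cc1-c1[cH:3]cco1)NCc1ccc(OC)cc1)[O:5]C(C(C)(C)C)=[O:2]`

The organic partner is a pyrimidine that holds rhodium through its ring nitrogen N6; the ring carbon beside N6 bears a furan, whose carbon C3 carries the hydrogen H3, and the carbon opposite N6 bears an amino group with a methoxybenzyl arm. The step under discussion is this: `[Rh+2:4]<-1<-2<-3<-4(<-[cH]5[cH]4[cH]1[cH]2[cH-]35)(<-[n:6]1cnc(cc1-c1[cH:3]cco1)NCc1ccc(OC)cc1)[O:5]C(C(C)(C)C)=[O:2]>>[Rh+2:4]<-1<-2<-3<-45(<-[cH]6[cH]1[cH]4[cH-]3[cH]26)(<-[n:6]1c(-c2[c:3]5cco2)cc(nc1)NCc1ccc(OC)cc1)<-[O:5]=C(C(C)(C)C)[OH:2]`. What happens here is a carbon-hydrogen cleavage at rhodium in which a bound carboxylate takes the hydrogen. In the drawing Rh4-C3 and H3-O2 form while C3-H3 breaks. OrbMol v2 (a neural network potential) provided both energies and geometries. In the starting complex Rh4 carries cyclopentadienyl and pivalate. The carboxylate reaches the metal through O5, and its second oxygen, O2, is the atom that will receive H3. In the final form, C3 and N6 both sit on rhodium and, with the two ring carbons that link them, close a ring around the metal, while the carboxylic acid stays attached through O5.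

The drawing leaves three matters open. Which form of the carboxylate counts as the start? The start is the form with one carboxylate arm free, and the cost of getting there from the chelate is not counted. Does the furan carbon already touch the metal before the cleavage begins? The drawing omits it, but at the start C3 is in contact with Rh4. What charge does the whole carry? The whole carries one positive charge overall, and the counterion was left out.

The shape of the step can now be followed across its three points, beginning with the hydrogen as it travels between C3 and O2. In the starting form C3-H3 is 1.08 Å, at the top of the barrier 1.28 Å. H3-O2 moves from 1.37 Å at the top of the barrier to 0.98 Å in the final form. The carbon meanwhile settles onto the metal. Rh4-C3 goes from 2.52 Å through 2.19 Å at the top of the barrier to 2.02 Å. At the top of the barrier Rh4-O5 is 2.07 Å; it is 2.02 Å in the starting form and 2.14 Å in the final form. The angle C3-H3-O2 is 165° at the top of the barrier, and the angle O5-Rh4-C3 is 98° at the top of the barrier.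

The energies come last. OrbMol v2 aims to copy ωB97M-V/def2-TZVPD; a small network trained at this level on similar steps corrected the electronic energies. Electronic energies hold no zero-point energy, and a hydrogen moves in this step. Gas-phase electronic energy is meant, counted from the starting form. The path passes through a saddle point 7.1 kcal/mol above the start. One initial conformer underlies the barrier. The step ends 12.4 kcal/mol below its start. The final form then faces 19.5 kcal/mol for the reverse step.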